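For the step `C/[N:4]=[CH:5]/[O:7][c:2]1ccc(OC(F)(F)F)cn1>>C[N:4]([CH:5]=[O:7])[c:2]1ccc(OC(F)(F)F)cn1`, how high is the barrier, and what does the transition state look like?

The forecaster could see the structures, the bonds that change, the level and the medium, and it could see no number of the calculation. The step drawn here, read from left to right, is a Chapman rearrangement.

The structures can be read as follows. The reactant `C/[N:4]=[CH:5]/[O:7][c:2]1ccc(OC(F)(F)F)cn1` has a six-membered pyridine ring. C2 is the ring carbon next to the ring nitrogen, and it carries O7. O7 is joined to C5, C5 is joined by a double bond to N4, and N4 bears the methyl group. A trifluoromethoxy group stands on the ring carbon opposite C2. In the product `C[N:4]([CH:5]=[O:7])[c:2]1ccc(OC(F)(F)F)cn1`, N4 bears the ring, the methyl group and C5, and C5 carries a double bond to O7. So C2-N4 forms and C2-O7 breaks, while O7-C5 rises to a double bond and C5-N4 drops to a single bond.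

The forecaster noted that N4, C5 and O7 were already held in one chain. It pictured C2 between N4 and O7 in a cyclic arrangement with both bonds partly present. It reasoned that N4 would add to the aromatic carbon C2 and push charge into the ring. The forecaster expected the ring nitrogen next to C2 to accept that charge and ease the passage. It thought that the cyclic constraint and the twisted approach of N4 would still cost energy, and it guessed a barrier from that balance. The forecaster expected the new carbonyl to pull the transition state toward the reactant side. It argued that the cyclic constraint would force both partial bonds to be long and comparable, so it judged the transition state central. The forecaster guessed that C2-O7 would be stretched and that C2-N4 would still be long.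

Now the calculation, and the energies. Unless something else is named, barriers are counted from the reactant at its lowest located minimum and given in electronic energy, in the gas phase, at ωB97M-V/def2-TZVP//B3LYP-D3(BJ)/def2-SVP. The climb to the transition state comes out as a barrier of 37.7 kcal/mol above the reactant at its lowest located minimum, in electronic energy at ωB97M-V/def2-TZVP//B3LYP-D3(BJ)/def2-SVP in the gas phase. The blind forecast of 30.0 kcal/mol for the barrier in electronic energy above the reactant at its lowest located minimum at ωB97M-V/def2-TZVP//B3LYP-D3(BJ)/def2-SVP in the gas phase came out 7.7 kcal/mol too low. The step as a whole carries a -22.8 kcal/mol reaction energy between the reactant and the product, each at its lowest located minimum, in electronic energy at ωB97M-V/def2-TZVP//B3LYP-D3(BJ)/def2-SVP in the gas phase.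

Next comes the course of the path. The path runs in one stage, and along the path C2-N4 and C2-O7 change together.

The geometry starts with the bond that breaks. The reactant has C2-O7 at 1.38 Å at the reactant end of the path. The optimised saddle point has C2-O7 at 1.70 Å at the transition state. The forecast of 1.85 Å for C2-O7 came out 0.15 Å too long, which counts as a hit.

The forming bond comes next. The product holds C2-N4 at 1.41 Å at the product end of the path. The saddle point holds C2-N4 at 1.82 Å at the transition state. The forecast of 1.95 Å for C2-N4 came out 0.13 Å too long, which counts as a hit.

What remains is the electronic side of the same structure. By bond order is meant the Wiberg bond order in the IAO basis, by charge the IAO charge, at B3LYP-D3(BJ)/def2-SVP. The calculation places C2-N4 with a bond order of 0.50 at the transition state, beside C2-O7 with a bond order of 0.56. Within the chain, the same structure has O7-C5 with a bond order of 1.30, beside C5-N4 with a bond order of 1.60.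

How far have the two bonds come on the way from reactant to product? C2-N4 has covered 46% of the way to its product bond order, and C2-O7 has covered 42% of the way to its product bond order. On average the two forming and breaking bonds stand at 44% of their change in bond order. The blind forecast that the transition state would be central holds: the transition state is central.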